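`[F:7][C:1][F:6].CC(C)(c1ccc(Cl)cc1)[C:9]#[CH:2]`

Two fluorines, F6 and F7, sit on the carbene carbon C1 in the reaction as drawn: `[F:7][C:1][F:6].CC(C)(c1ccc(Cl)cc1)[C:9]#[CH:2]>>CC(C)(c1ccc(Cl)cc1)[C:9]1=[CH:2][C@:1]1([F:7])[F:6]`. The step drawn here, read from left to right, is an addition of a singlet carbene to an alkyne (a cyclopropene forms). The carbene has three atoms, with C1 bonded to F6 and F7 and to nothing else. The partner is a terminal alkyne. Its end carbon, C2, bears one hydrogen. Its inner carbon, C9, bears no hydrogen and is bonded to a quaternary carbon, which carries two methyl groups and a benzene ring. That benzene ring has a chlorine para to the quaternary carbon. The benzene ring stands one atom away from C9, and neither it nor the chlorine is bonded to a reacting atom. Two bonds form, and C1 is in both: C1-C2 is one new bond and C1-C9 the other. Each alkyne carbon thus takes one new bond, and both of these bonds go to the same atom. F6 and F7 form no new bond. C2-C9 is a triple bond in the alkyne and is drawn as a double bond in the product. What is new in the product is a three-membered ring made of C1, C2 and C9. In that ring C1 bears F6 and F7, C2 bears its hydrogen, and C9 bears the quaternary carbon. The two barriers are taken from the separated molecules; one level serves throughout, B3LYP-D3(BJ)/def2-SVP in the gas phase, for geometries and harmonic frequencies too; in this class two molecules meet at the saddle point. Vibrations keep half a quantum each even at absolute zero: the zero-point energy; its change on the way to the saddle point goes into the barrier. This step's barrier goes from 5.7 kcal/mol in electronic energy to 6.4 kcal/mol with zero-point energy: by +0.7 kcal/mol. Four in five of 94 counted steps of the class show a correction from +0.6 kcal/mol to +0.9 kcal/mol, median +0.8 kcal/mol; this step's correction lies inside that range. On a further step of the class add 0.8 kcal/mol to the electronic barrier and keep a margin of 0.2 kcal/mol: that held in at least four of five counted steps. Checked on this step itself: 6.5 kcal/mol from the rule, 6.4 kcal/mol from the calculation, a distance of 0.1 kcal/mol, inside the margin.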